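The forecaster had the drawing to go on and nothing more: the two structures, the bonds that change, the level of theory, the medium and the question asked. It had no energy, no distance and no charge from the calculation. The step as drawn is `C[SiH2:5][C:8](C1OCCO1)=[O:4]>>C[SiH2:5][O:4][C:8]C1OCCO1`. The step drawn here, read from left to right, is a 1,2-shift of silicon from carbon to oxygen in an acylsilane.

Read the left side of the drawing. Si5 carries a methyl group and two hydrogens, and it is bonded to the carbonyl carbon C8. C8 is double-bonded to O4, and it also bonds to a carbon of a five-membered ring that holds two oxygens. On the right side Si5 is bonded to O4. Si5-O4 forms and Si5-C8 breaks, and C8-O4 drops to a single bond. That leaves C8 with two bonds, one to O4 and one to the ring carbon. The ring stays as drawn on both sides, and so do the methyl group and the hydrogens on silicon.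

The forecaster pictured silicon moving across from C8 to O4 through a bridged arrangement of the three atoms. It reasoned that the new bond to oxygen should be much stronger than the old bond to carbon. It reasoned that a divalent carbon at C8 would be costly, and that the oxygen next to C8 would ease that cost only in part. The forecaster concluded that the product should lie above the reactant. It expected a late transition state, one that would look like the product. Si5-C8 should be stretched well past its normal length at that point, and Si5-O4 should already be close to bonding distance. The forecaster judged that silicon would bridge the two atoms easily. It guessed a figure for the barrier from that, and it guessed a distance for each of the two bonds.

Now to the calculation. It locates a transition state with a single imaginary frequency of 186i cm-1, and along the path the bonds change in one stage.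

Energies are what a chemist planning a reaction asks about next. Unless something else is named, an energy here is an electronic energy at M06-2X/def2-TZVP on geometries from B3LYP-D3(BJ)/def2-SVP in the gas phase and a barrier is counted from the minimum at the reactant end of the path. For the overall change the calculation reports a reaction energy of 27.3 kcal/mol between the minima at the two ends of the path, in electronic energy at M06-2X/def2-TZVP//B3LYP-D3(BJ)/def2-SVP in the gas phase. Then there is the height of the climb. This shift faces a barrier that comes to 33.3 kcal/mol above the minimum at the reactant end of the path, in electronic energy at M06-2X/def2-TZVP//B3LYP-D3(BJ)/def2-SVP in the gas phase. The blind forecast of 30.0 kcal/mol for the barrier in electronic energy above the minimum at the reactant end of the path at M06-2X/def2-TZVP//B3LYP-D3(BJ)/def2-SVP in the gas phase came out 3.3 kcal/mol too low.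

Turn to the bond that breaks. The path opens with Si5-C8 measuring 1.94 Å at the reactant end of the path, and then comes Si5-C8 measuring 2.05 Å at the transition state. The forecast of 2.30 Å for Si5-C8 came out 0.25 Å too long.

Now the bond that forms, read from the other end. The path closes with Si5-O4 measuring 1.74 Å at the product end of the path. Set against that stands Si5-O4 measuring 1.86 Å at the transition state. The forecast of 1.95 Å for Si5-O4 came out 0.09 Å too long, which counts as a hit.

How does the motion across the top divide between these two bonds? Si5-O4 makes up 43% of the stretching of the two forming and breaking bonds in the imaginary mode, and Si5-C8 makes up 57% of the stretching of the two forming and breaking bonds in the imaginary mode.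

Charges and bond orders come next. The bond orders are of Wiberg's kind, in the IAO basis and the charges are IAO charges, at B3LYP-D3(BJ)/def2-SVP. On silicon the path opens with 0.72 e on Si5 at the reactant end of the path, and then comes 0.95 e on Si5 at the transition state. The oxygen has -0.36 e on O4 at the reactant end of the path, and then -0.45 e on O4 at the transition state. The carbon has 0.14 e on C8 at the reactant end of the path, and then 0.03 e on C8 at the transition state.

How far have the bonds come at the transition state? The optimised structure has Si5-O4 with a bond order of 0.42 and Si5-C8 with a bond order of 0.50, next to C8-O4 with a bond order of 1.61. Si5-O4 has made 58% of its change in bond order, and Si5-C8 has made 44% of its change in bond order. The two forming and breaking bonds have made 51% of their change in bond order on average, with a synchronicity of 0.86 at the transition state. The blind forecast that the transition state would be late does not hold: the saddle point is central.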